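In `CC/[N:4]=[C:3](\C)[N:1](C)[C:9](=O)c1ccoc1>>CC[N:4](/[C:3](C)=[N:1]/C)[C:9](=O)c1ccoc1`, the bond C9-N4 has to be made and the bond C9-N1 has to be broken. The step drawn here, read from left to right, is a 1,3-shift of an acyl group between the two nitrogens of an amidine. The reacting part of the reactant is the open-chain three-atom unit N1, C3 and N4. C3 stands in the middle of that unit: it bears a methyl group, a single bond to N1 and a double bond to N4. N4 bears an ethyl group. In the drawn geometry of the double bond, that ethyl group stands on the same side as the methyl group of C3 and on the opposite side from N1. N1 carries three single bonds: to C3, to its own methyl group and to C9. C9 is the carbon of the acyl group that moves: it has a double bond to oxygen, its bond to N1 and a bond to a furan ring. That ring has five atoms, one of them oxygen, and it meets C9 at a ring carbon with no bond to the ring oxygen. Neither drawn structure carries a formal charge. Inside the three-atom unit, N1-C3 rises to a double bond and C3-N4 drops to a single bond. In the product `CC[N:4]([C:9](=O)c1ccoc1)/[C:3](C)=[N:1]/C`, N4 bears the ethyl group, C3 and the acyl group through the new C9-N4 bond. N1 now bears its methyl group and the double bond to C3, and that methyl group stands on the opposite side of the double bond from N4. Counted from the reactant at its lowest located minimum: electronic energies, gas phase, geometries from B3LYP-D3(BJ)/def2-SVP throughout. This step's barrier is 29.3 kcal/mol at B3LYP-D3(BJ)/def2-SVP and 29.9 kcal/mol at B3LYP-D3(BJ)/def2-TZVP: it moves by +0.6 kcal/mol. Its class, 49 steps computed alike, has a median of +0.2 kcal/mol for that change, with eight of ten from -0.4 kcal/mol to +1.0 kcal/mol: this step lies inside that span. A small median move, +0.2 kcal/mol: what counts on a next step of this class computed alike is the allowance, 0.8 kcal/mol around the barrier at B3LYP-D3(BJ)/def2-SVP with the median added: it held in eight of ten or more of these steps. On this step itself 29.3 kcal/mol with the median added gives 29.5 kcal/mol, 0.4 kcal/mol from the 29.9 kcal/mol at B3LYP-D3(BJ)/def2-TZVP: within that allowance; with nothing added the two barriers lie 0.6 kcal/mol apart; this step is one of the 49 steps counted.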